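Bonds to make in `Clc1ccccc1[N:8]=[N+:7]=[N-:9].CS(=O)(=O)[C:3]#[N:4]>>CS(=O)(=O)[c:3]1[n:8](-c2ccccc2Cl)[n:7][n:9][n:4]1`: N8-C3 and N9-N4, and the drawing has no bond that breaks outright.

As drawn, from left to right, this step is a 1,3-dipolar cycloaddition of an organic azide to a cyano group.

The azide `[N-:9]=[N+:7]=[N:8]c1ccccc1Cl` is a chain of three nitrogens on a benzene ring. N8 is the end that carries the ring, N7 in the middle has the formal plus charge, and N9 at the free end has the formal minus charge. The ring has a chlorine on the carbon ortho to the one bearing N8. The partner `CS(=O)(=O)[C:3]#[N:4]` is methanesulfonyl cyanide. Its C3 is triple-bonded to N4, and the other substituent on C3 is a sulfonyl group through sulfur, that sulfur having two oxygens and a methyl group. N4 is a bare terminal nitrogen. The two ends of the azide chain therefore pair up with the two ends of the triple bond, while N7 gets no new partner.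

What is new in `CS(=O)(=O)[c:3]1[n:4][n:9][n:7][n:8]1-c1ccccc1Cl` is a five-membered ring of one carbon and four nitrogens, running C3, N8, N7, N9, N4, with the formal charges of the azide gone. C3 now bears the sulfonyl group and sits next to N8, which bears the chlorophenyl group, and N9 and N4 carry no substituent. C3-N4, drawn triple in the cyanide, and N7-N8 and N7-N9, drawn double in the azide, are now bonds of that ring.

Electronic energies in the gas phase, barriers from the separated molecules; both levels on geometries from B3LYP-D3(BJ)/def2-SVP.

This step's barrier is 7.1 kcal/mol at B3LYP-D3(BJ)/def2-SVP and 12.8 kcal/mol at B3LYP-D3(BJ)/def2-TZVP: it moves by +5.7 kcal/mol.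

In its class the 31 steps computed alike have a median move of +5.4 kcal/mol; between +4.5 kcal/mol and +7.5 kcal/mol fall eight of ten moves: this step lies inside that span.

Take the barrier at B3LYP-D3(BJ)/def2-SVP of a next step computed alike and add the median of its class; the barrier at B3LYP-D3(BJ)/def2-TZVP should lie within 2.1 kcal/mol of that: eight of ten or more of the steps counted came within the allowance.

Taken as it is, this step's barrier at B3LYP-D3(BJ)/def2-SVP misses the one at B3LYP-D3(BJ)/def2-TZVP by 5.7 kcal/mol; the sum with the median, 12.5 kcal/mol, is 0.3 kcal/mol off, within the allowance.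

This step is itself among the 31 steps counted.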